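Study notes, one step. What is drawn: `Cc1ccc(-c2ccc(Cl)c(C(=O)NCC3([OH:3])CCCCCC3)c2)nn1.CN(C)c1cc[n+:8]([C:1](C)=O)cc1.CC(C)C(=O)[O-:6]>>Cc1ccc(-c2ccc(Cl)c(C(=O)NCC3([O:3][C:1](C)=O)CCCCCC3)c2)nn1.CC(C)C(=O)[OH:6].CN(C)c1cc[n:8]cc1`

The substrate carries a ring of seven carbons. One ring carbon holds both a hydroxyl group and the side chain with the amide. That hydroxyl group is O3-H3. In the acetyl dimethylaminopyridinium, the acetyl carbon C1 is bonded to the ring nitrogen N8, which bears the formal positive charge. The isobutyrate has its negative charge on O6. On the right-hand side, O3 bears the acetyl group, O6 bears the former H3, and N8 is a neutral ring nitrogen. Reading the two sides: O3-C1 forms, H3-O6 forms, C1-N8 breaks, O3-H3 breaks.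

What happens here is an acyl transfer from an acyl pyridinium ion to an alcohol, with a carboxylate taking the proton.

The forecaster had the structures, the bonds that change, the method and what was asked, and no number. The forecaster pictured the reactants as a tightly bound ion pair. It reasoned that part of this binding would have to be given up for the carboxylate to pull the proton. The forecaster reasoned that a tertiary alcohol should reach C1 less easily than a primary one. The forecaster argued that the carboxylate should be a strong base and that charge neutralisation should make the step clearly downhill. The forecaster concluded that the proton transfer would be well assisted, and it guessed a value for the barrier above the ion pair. For the lengths, the forecaster reasoned that an exothermic step should have a fairly early to central transition state. It argued that the oxygen would need substantial proton transfer to become nucleophilic enough. It guessed a length for O3-C1 clearly above a normal single bond. It expected C1-N8 to be stretched too, since the pyridine should begin leaving as the carbon pyramidalises.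

Now the calculation. Structures and energies were produced by OrbMol v2 (a neural network potential). The potential was trained to match ωB97M-V with def2-TZVPD. Electronic energies were corrected by a small network trained on similar steps at the potential's target DFT level. Gas-phase electronic energy is meant, measured from the starting minimum; at the start of the path the molecules form a single complex.

Energies come up now. The step comes with a -10.1 kcal/mol reaction energy from the first minimum to the last, where the products remain together as one complex. For the height of the saddle point there is a barrier that comes to 16.9 kcal/mol. The blind guess of 14.0 kcal/mol for the barrier lies 2.9 kcal/mol under the calculated value. The barrier starts from a single conformer and arrangement of the partners, and a lower one is not ruled out.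

On to the bonds. GFN2-xTB gave the Wiberg bond orders.

The proton comes up here. The reactant shows O3-H3 at 0.99 Å at the path's reactant end. The saddle point has O3-H3 measuring 1.41 Å at the saddle point and an H3-O6 distance of 1.07 Å at the saddle point. Around H3 the saddle point carries a bond order of 0.21 for O3-H3 and a bond order of 0.62 for H3-O6. The product has an H3-O6 distance of 0.97 Å in the path's last minimum.

Now the new carbon-oxygen bond. The product shows O3-C1 of length 1.36 Å in the path's last minimum. The saddle point has a bond order of 0.48 for O3-C1 at the saddle and an O3-C1 distance of 1.80 Å in the transition state. The forecast of 1.80 Å for O3-C1 is exactly the calculated value.

Then the bond to the pyridine nitrogen. The reactant shows C1-N8 measuring 1.46 Å at the reactant end. The saddle point has a bond order of 0.75 for C1-N8 in the transition state and a C1-N8 distance of 1.57 Å in the transition structure. The guess of 1.72 Å for C1-N8 is 0.15 Å longer than the calculated value. Electronic energies include no zero-point energy, and a hydrogen moves in this step. Not drawn is a hydrogen bond at all three points, from a hydrogen on nitrogen that stays on its atom to O6. At the end of this path the pyridine has left the carbon; a shallow tetrahedral adduct on the way is not ruled out at the reference level.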